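Look at `C[C:5](N)([N:6]=[CH2:9])[C:1](=O)O` with me, with nothing but the drawing before you. The forecaster thought at once of the ring that the reacting atoms would have to close. Count it yourself: C9, N6, C5, C1 and H9, five atoms. The forecaster reasoned that a ring of this size would force the migrating hydrogen into a bent passage between its two carbons, and it reasoned that such a passage should be costly. That was the ground on which a barrier was guessed.

What has to happen, as drawn? C5-C1 breaks. C9-H9 breaks, and C1-H9 forms. The fragments are `O=CO` and `[CH-:9]=[N+:6]=[C:5](C)N`, the second drawn with a positive formal charge on N6 and a negative one on C9.

Which help did the forecaster see? The forecaster thought that the amino and methyl groups on C5 would assist only a little. It reasoned that the charged fragment should be high in energy, so the saddle point was expected to look like the products. On the geometry, the forecaster pictured C5-C1 as already stretched toward rupture. It expected H9 to stand somewhere near midway between its two carbons, with C9-H9 lengthened accordingly.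

Now to the calculation, geometry before energy. Where do the bonds begin? The calculation gives C9-H9 measuring 1.11 Å at the reactant end of the path and C5-C1 measuring 1.55 Å. At the saddle point it gives C1-H9 at 1.35 Å and C9-H9 at 1.42 Å and C5-C1 at 2.32 Å at the transition state. You need one convention here: by bond order is meant the Wiberg bond order in the IAO basis, by charge the IAO charge, at B3LYP-D3(BJ)/def2-SVP. How far has each bond gone? For the carbon-carbon bond, C5-C1 stands at 74% of its change in bond order at the transition state. For the two bonds to hydrogen, at the transition state, C1-H9 and C9-H9 are about equally far along, and along the path C1-H9 and C9-H9 change together. On the course as a whole, the path runs in one stage. What moves in the imaginary mode? The calculation gives a single imaginary frequency of 1215i cm-1, and of the stretching of the three forming and breaking bonds in the imaginary mode, C1-H9 makes up 54%.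

Before any energy you need a second convention: the level is ωB97M-V/def2-TZVP//B3LYP-D3(BJ)/def2-SVP in the gas phase and the energies are given in electronic energy, unless something else is named; a barrier is counted from the minimum at the reactant end of the path. How high is the climb? The calculation gives a barrier of 61.7 kcal/mol in electronic energy above the minimum at the reactant end of the path at ωB97M-V/def2-TZVP//B3LYP-D3(BJ)/def2-SVP in the gas phase. And where does the path end? It gives a reaction energy of 41.3 kcal/mol in electronic energy between the minima at the two ends of the path at ωB97M-V/def2-TZVP//B3LYP-D3(BJ)/def2-SVP in the gas phase.

Now take the items one by one. On the barrier: the blind forecast of 56.0 kcal/mol for the barrier in electronic energy above the minimum at the reactant end of the path at ωB97M-V/def2-TZVP//B3LYP-D3(BJ)/def2-SVP in the gas phase came out 5.7 kcal/mol too low. On the placement of the saddle point: the blind forecast that the transition state would be late holds: this is a late transition state. On the breaking bond to hydrogen: the blind forecast of 1.40 Å for C9-H9 at the transition state came out 0.02 Å too short, which counts as a hit. On the carbon-carbon bond: the forecast of 2.15 Å for C5-C1 came out 0.17 Å too short.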